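What does "the barrier" mean for the step `C1C[C@H]2C([C@@]1(/C(C2)=N/CC[N:8]1CCC(CC1)C)C)(C)C.[Br:5][CH2:2]C=C>>C=C[CH2:2][N@+:8]1(CC/N=C2\C[C@H]3CC[C@]2(C)C3(C)C)CC[C@@H](C)CC1.[Br-:5]`?

N8-C2 forms and C2-Br5 breaks. In the substrate, N8 is a neutral ring nitrogen bonded to three carbons: two in the ring, which also bears a methyl group, and one in a two-carbon chain that ends at a carbon-nitrogen double bond. In the allyl bromide, C2 is a methylene carbon bonded to Br5 and to the vinyl group. In the products, N8 is bonded to four carbons and bears a positive formal charge, and Br5 stands alone as bromide with a negative formal charge. The carbon-carbon double bond and the carbon-nitrogen double bond are drawn unchanged on both sides. The change drawn is an SN2 attack on an alkyl halide by a tertiary amine.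

What is open is how high the saddle point between the two sides stands. Does that height depend on the kind of energy quoted? Does it depend on where the count begins?

The scale is gas-phase electronic energy, from the separated molecules, except where stated. The source of both geometries and energies is OrbMol v2, which is a neural network potential. The step has a barrier of 18.8 kcal/mol in electronic energy above the separated molecules. The path began from one initial conformer.

Next comes the kind of energy. The treatment of low modes after Grimme gives each vibration an entropy between that of a harmonic oscillator and that of a free rotor, closer to the rotor the softer the vibration, while zero-point energy and enthalpy stay harmonic. As a free energy, the step has a barrier of 33.2 kcal/mol in free energy (Grimme's treatment of low modes, 1 atm and 298 K) above the separate molecules. The barrier counted from the separated molecules grows by 14.4 kcal/mol when free energy is used instead of electronic energy.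

Now the place where the count begins. Back in electronic energy, the step has a barrier of 23.6 kcal/mol in electronic energy above the partners' complex. From the two partners' complex the electronic barrier is 4.8 kcal/mol higher than from the separated molecules. In free energy, the same saddle point has a barrier of 26.2 kcal/mol in free energy above the partners' complex. The potential was built to copy ωB97M-V in def2-TZVPD.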